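`O=C(c1cccc[c:5]1-[c:6]1[n:1][o:8][c:9](=O)[o:4]1)C(F)(F)F`

A benzene ring with a dioxazolone on C5 and a trifluoromethyl ketone on the ring carbon next to C5: `O=C(c1cccc[c:5]1-[c:6]1[n:1][o:8][c:9](=O)[o:4]1)C(F)(F)F>>O=C(c1cccc[c:5]1[N:1]=[C:6]=[O:4])C(F)(F)F.O=[C:9]=[O:8]`.

The step drawn here, read from left to right, is a loss of carbon dioxide from a dioxazolone to an isocyanate (the Lossen type).

Notes for later, left side first: one molecule, `O=C(c1cccc[c:5]1-[c:6]1[n:1][o:8][c:9](=O)[o:4]1)C(F)(F)F`. C5 is a benzene ring carbon with no hydrogen, bonded to C6 of the heterocycle. The neighbouring ring carbon holds the ketone carbon, which carries a carbonyl oxygen and the trifluoromethyl group. The heterocycle is a five-membered ring of two carbons, two oxygens and one nitrogen. Going round it: C6 is double-bonded to N1 and single-bonded to O4, N1 is single-bonded to O8, and O8 and O4 are both bonded to C9, which also carries an exocyclic carbonyl oxygen.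

The right side has two molecules. One is the aryl isocyanate `[O:4]=[C:6]=[N:1][c:5]1ccccc1C(=O)C(F)(F)F`, with N1 bonded to C5 and the chain N1, C6, O4 joined by two double bonds. The other is carbon dioxide, `O=[C:9]=[O:8]`, made of C9, O8 and the exocyclic oxygen.

C5-N1 is the one new bond as drawn. Three bonds are gone: C5-C6, N1-O8 and C9-O4. C6-O4 rises to a double bond, and O8-C9 rises to a double bond.

Reaction energies are differences between the separate, relaxed molecules of the two sides; the two levels differ in how the energy is computed, not in the structures: the geometries are those of B3LYP-D3(BJ)/def2-SVP; the comparison is of electronic energies in the gas phase.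

This step's reaction energy reads -50.8 kcal/mol at B3LYP/def2-SVP and -47.2 kcal/mol at B3LYP-D3(BJ)/def2-SVP: a shift of +3.6 kcal/mol.

In this class, with 256 steps counted, the median shift is +3.5 kcal/mol and eight of ten fall between +3.2 kcal/mol and +4.2 kcal/mol; this step is among those counted and lies inside that span.

On a further step of the class, add 3.5 kcal/mol to its reaction energy at B3LYP/def2-SVP to estimate the one at B3LYP-D3(BJ)/def2-SVP, usually to within 0.7 kcal/mol, as far as that span reaches from the median; that margin is on the change of level alone.

Worked on this step, -50.8 kcal/mol plus 3.5 kcal/mol makes -47.3 kcal/mol, where B3LYP-D3(BJ)/def2-SVP gives -47.2 kcal/mol, a gap of 0.1 kcal/mol, inside the margin.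

How often such an estimate holds was counted on some computed cases of the class; for further cases it may hold less often.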